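`CCC[C@H:7]1[CH2:6][C:3](=O)[O:2]1>>CCC[CH:7]=[CH2:6].O=[C:3]=[O:2]`

`CN(C)C(=O)[C@H:7]1[CH2:6][C:3](=O)[O:2]1>>CN(C)C(=O)[CH:7]=[CH2:6].O=[C:3]=[O:2]`

The two reactions drawn here belong to one class: read from left to right, each is a loss of carbon dioxide from a beta-lactone ([2+2] cycloreversion to an alkene).

The one change between the two structures is the group on C7: the propyl member has a straight propyl chain there, and the dimethylcarbamoyl member has a dimethylcarbamoyl group, a carbonyl carbon bonded to C7 and to a nitrogen that bears two methyl groups. Each reactant is a beta-lactone, a four-membered ring of three carbons and one oxygen. Walking round the ring in either member: O2 is bonded to the carbonyl carbon C3, C3 to the methylene carbon C6, C6 to C7, and C7 back to O2. Two ring bonds break, the same two in both members: C6-C3 and C7-O2. They lie opposite each other in the ring. C6-C7 rises to a double bond, and O2-C3 rises to a double bond. The varied group sits directly on C7, an atom that gives up its bond to O2, and it stays there in the alkene. One product is carbon dioxide in both members, made of C3, O2 and the carbonyl oxygen on C3. The other product is the alkene built on C6 and C7: a terminal pentene from the propyl member, and the dimethylamide of acrylic acid from the dimethylcarbamoyl member.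

Each structure is the one optimised in the gas phase, and the solvent model is laid on it by a single point; no lower barrier is named where the two lie within 1.0 kcal/mol; all barriers here are electronic energies from one level, B3LYP-D3(BJ)/def2-SVP; the zero of both barriers is the reactant at its lowest located minimum. In the gas phase, the propyl member has a barrier of 36.0 kcal/mol and the dimethylcarbamoyl member one of 38.4 kcal/mol: the two lie 2.4 kcal/mol apart, and the propyl member has the lower barrier. The propyl member's barrier stands at 34.5 kcal/mol and the dimethylcarbamoyl member's at 37.6 kcal/mol in a conductor-like polarizable continuum model of toluene: the two lie 3.1 kcal/mol apart, and the propyl member has the lower barrier. The propyl member's barrier moves by -1.5 kcal/mol from the gas phase to the conductor-like model of toluene, the dimethylcarbamoyl member's by -0.8 kcal/mol; taken as the dimethylcarbamoyl member's barrier less the propyl member's, the gap is +2.4 kcal/mol in the gas phase and +3.1 kcal/mol in the conductor-like model of toluene, a move of 0.7 kcal/mol. Among 196 counted pairs that 106 reactions of the class form, barriers move by 2.2 kcal/mol in the median, gaps by 0.8 kcal/mol, each taken without its sign; in eight of ten pairs the gap moves by 1.6 kcal/mol at most; the order that is called in the gas phase, in 151 pairs, stands in the conductor-like model of toluene in 145, is turned round in none and is too close to call in 6; this pair is among those counted. Turning to a further pair of the class, what the gap is in the gas phase serves as the estimate in the conductor-like model of toluene, and 1.6 kcal/mol is what eight of ten keep within; the barriers themselves move at least twice as far: 2.2 kcal/mol in the median against 0.8 kcal/mol; what is counted is how the change of medium carries through a pair, not the error of the continuum model. This pair's gap moves by 0.7 kcal/mol, within the 1.6 kcal/mol that eight of ten keep; the order of the two holds, with the propyl member the lower in the gas phase as in the conductor-like model of toluene.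

How often such an estimate holds was counted on some computed cases of the class; for further cases it may hold less often.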